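`Cc1ccc([C:9]2=[CH:5][CH:1]=[CH:2][C@H:3]2[SiH3:8])cc1`

In both reactions a silyl group moves around a five-membered carbon ring that carries two double bonds. The ring itself stays intact. In the reactant C9 is a doubly bonded ring carbon, and C3 is the one saturated ring carbon, bearing a hydrogen and the silyl group. C3 and C9 are neighbours in the ring: the silyl group shifts by one ring position. Si8-C3 breaks and Si8-C9 forms in the same step. The double bonds shift with the silicon: C3-C2 and C5-C1 rise to double bonds, while C9-C5 and C1-C2 drop to single bonds. The 4-methylphenyl member runs as `Cc1ccc([C:9]2=[CH:5][CH:1]=[CH:2][C@H:3]2[SiH3:8])cc1>>Cc1ccc([C@:9]2([SiH3:8])[CH:5]=[CH:1][CH:2]=[CH:3]2)cc1`, and the fluoro member runs as `F[C:9]1=[CH:5][CH:1]=[CH:2][C@H:3]1[SiH3:8]>>F[C@:9]1([SiH3:8])[CH:5]=[CH:1][CH:2]=[CH:3]1`.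

The one thing that differs is the group on C9, a 4-methylphenyl group in one member and a fluorine atom in the other. The varied group therefore stands directly on an atom that gains a bond, the atom that receives the silicon. It stays there throughout, and in the product C9 carries both this group and the silyl group. What does this exchange do to the barrier? What happens to the forming and the breaking bond at the saddle point, and to the charge on C9? Where does each step end?

The energies follow one convention: barriers are counted from the reactant at its lowest located minimum; unless something else is named they are given in electronic energy, in the gas phase, at ωB97M-V/def2-TZVP//B3LYP-D3(BJ)/def2-SVP. On that footing, going from the fluoro member to the 4-methylphenyl member lowers the barrier in electronic energy above the reactant at its lowest located minimum at ωB97M-V/def2-TZVP//B3LYP-D3(BJ)/def2-SVP in the gas phase by 3.8 kcal/mol, from 18.2 kcal/mol to 14.4 kcal/mol.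

Now the two transition states, for which bond orders are Wiberg bond orders in the IAO basis and charges are IAO charges, at B3LYP-D3(BJ)/def2-SVP. The group sits on the atom at the receiving end of the silicon, and Si8-C9 is the bond to ask about, then Si8-C3 at the departing end. How far have these two bonds come in each member, and how evenly do they change? The two members are about the same in the mean share of their change in bond order that the two forming and breaking bonds have made, the charge on Si8, the charge on C3 and the synchronicity, all at the transition state. As for the position along the path, the transition state is central in both members.

The atom that carries the exchanged group is the next place to look. The charge on C9 at the transition state of the fluoro member, 0.18 e, is more positive than that at the transition state of the 4-methylphenyl member, -0.10 e.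

Next comes the end of the step, the ring with its saturated carbon now at C9. The reaction energy in electronic energy between the separate, relaxed molecules of the two sides at ωB97M-V/def2-TZVP//B3LYP-D3(BJ)/def2-SVP in the gas phase for the fluoro member, 8.4 kcal/mol, is higher than that for the 4-methylphenyl member, 5.4 kcal/mol.

The method behind the optimised structures supplies its own pair of barriers: the barrier in electronic energy above the reactant at its lowest located minimum at B3LYP-D3(BJ)/def2-SVP in the gas phase for the 4-methylphenyl member, 17.0 kcal/mol, is lower than that for the fluoro member, 19.8 kcal/mol.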